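`C/[N:7]=[N+:4](\C)[N-:8]C1CC1.C[CH:1]=[CH2:5]`

Two bonds have to be made, N7-C1 and N8-C5, and the drawing is `C/[N:7]=[N+:4](\C)[N-:8]C1CC1.C[CH:1]=[CH2:5]>>C[N:7]1[N:4](C)[N:8](C2CC2)[CH2:5][C@@H:1]1C`. No atom pair comes apart. C1-C5 drops to a single bond. N7-N4 drops to a single bond as well.

I read the partners next. N7 carries a methyl group. N4, in the middle, carries a methyl group and the plus charge. N8 carries the cyclopropyl group and the minus charge. On the other partner, C1 carries the methyl group and C5 is the methylene end. So N7 ends up on the carbon with the methyl group, and N8 ends up on the methylene end. The product has a five-membered ring of N7, N4, N8, C5 and C1, and its drawing has no charges left.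

As drawn, from left to right, this step is a 1,3-dipolar cycloaddition of an azimine to an alkene.

The calculation has an exo saddle point, with the reacting atoms in a ring of five. That saddle point and the minima on both sides were optimised at B3LYP-D3(BJ)/def2-SVP. Every other level here is a single point on those geometries.

So I have three questions. How high is the barrier where the geometry was found? What does each other level give? How far is each from the geometry's own level?

I fix the convention now: energies are given in electronic energy at B3LYP-D3(BJ)/def2-SVP in the gas phase and a barrier is counted from the separated molecules, unless something else is named. The optimised saddle point has a barrier that comes to 5.1 kcal/mol in electronic energy above the separated molecules at B3LYP-D3(BJ)/def2-SVP in the gas phase. I swap the basis set next, and on those geometries I get a barrier that comes to 5.1 kcal/mol in electronic energy above the separated molecules at B3LYP-D3(BJ)/6-31G(d)//B3LYP-D3(BJ)/def2-SVP in the gas phase. Now I go back to the basis set of the geometry and take a new functional name, and the calculation finds a barrier that comes to 4.0 kcal/mol in electronic energy above the separated molecules at PBE0-D3(BJ)/def2-SVP//B3LYP-D3(BJ)/def2-SVP in the gas phase. The remaining level has a new name and a new basis set, and its computed value is a barrier that comes to 9.7 kcal/mol in electronic energy above the separated molecules at ωB97X-D/6-311+G(d,p)//B3LYP-D3(BJ)/def2-SVP in the gas phase.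

Now I turn to the two ends of the step. The geometry's own level gives a -46.9 kcal/mol reaction energy in electronic energy between the separate, relaxed molecules of the two sides at B3LYP-D3(BJ)/def2-SVP in the gas phase. With the swapped basis set I get a -46.2 kcal/mol reaction energy in electronic energy between the separate, relaxed molecules of the two sides at B3LYP-D3(BJ)/6-31G(d)//B3LYP-D3(BJ)/def2-SVP in the gas phase. The new name on the original basis set gives a -54.8 kcal/mol reaction energy in electronic energy between the separate, relaxed molecules of the two sides at PBE0-D3(BJ)/def2-SVP//B3LYP-D3(BJ)/def2-SVP in the gas phase. The remaining level gives a -50.5 kcal/mol reaction energy in electronic energy between the separate, relaxed molecules of the two sides at ωB97X-D/6-311+G(d,p)//B3LYP-D3(BJ)/def2-SVP in the gas phase.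

That leaves my third question, and I keep the same sequence of levels. I begin with the swapped basis set: set against B3LYP-D3(BJ)/def2-SVP, B3LYP-D3(BJ)/6-31G(d)//B3LYP-D3(BJ)/def2-SVP moves the barrier, counted from the separated molecules, by 0.0 kcal/mol: the two values count as about the same; both barriers are in electronic energy in the gas phase. I take the new name on the original basis set next: set against B3LYP-D3(BJ)/def2-SVP, PBE0-D3(BJ)/def2-SVP//B3LYP-D3(BJ)/def2-SVP lowers the barrier, counted from the separated molecules, by 1.1 kcal/mol; both barriers are in electronic energy in the gas phase. I end with the level that has both a new name and a new basis set: set against B3LYP-D3(BJ)/def2-SVP, ωB97X-D/6-311+G(d,p)//B3LYP-D3(BJ)/def2-SVP raises the barrier, counted from the separated molecules, by 4.6 kcal/mol; both barriers are in electronic energy in the gas phase.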